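`O=C1CC[N+:1](=[CH2:8])[N-:9]1.C/[CH:7]=[CH:2]\[N+](=O)[O-]>>C[C@@H:7]1[N:9]2C(=O)CC[N:1]2[CH2:8][C@@H:2]1[N+](=O)[O-]`

`O=C1CC[N+:1](=[CH2:8])[N-:9]1.CCC(=O)/[CH:2]=[CH:7]\C>>CCC(=O)[C@H:2]1[CH2:8][N:1]2CCC(=O)[N:9]2[C@H:7]1C`

Each of the two reactions drawn here, read from left to right, is a 1,3-dipolar cycloaddition of an azomethine imine to an alkene.

The same azomethine imine enters both reactions, and it is built on a five-membered ring of one carbonyl carbon, two methylene carbons and two nitrogen atoms. Ring nitrogen N1 carries a positive formal charge and a double bond to the exocyclic methylene carbon C8. Its ring neighbour N9 carries a negative formal charge and is bonded to the carbonyl carbon. The second reactant in each case is an alkene with the double bond C2-C7, and C7 bears a methyl group in both. In both members C8-C2 forms, N9-C7 forms, C8-N1 drops to a single bond and C2-C7 drops to a single bond. The one group that differs stands directly on C2, an atom of a forming bond: the nitro member has a nitro group there, attached through its nitrogen, and the propanoyl member has a propanoyl group, attached through its carbonyl carbon. Each product is a bicycle of two five-membered rings that share the bond between the two nitrogen atoms. In this new ring, C2 keeps the varied group and C7 keeps the methyl group.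

Both levels use one set of geometries, optimised at B3LYP-D3(BJ)/def2-SVP; a barrier means, for both members, the height above the separated molecules; all barriers here are electronic energies in the gas phase; gaps of 1.0 kcal/mol or less are left uncalled. The members are compared by their endo transition states, and the exo ones are left out.

The barriers at M06-2X/def2-TZVP are 5.4 kcal/mol for the nitro member and 7.1 kcal/mol for the propanoyl member, a gap of 1.7 kcal/mol with the nitro member as the lower.

At ωB97M-V/def2-TZVP, the nitro member has a barrier of 4.4 kcal/mol and the propanoyl member one of 5.8 kcal/mol, a gap of 1.4 kcal/mol with the nitro member as the lower.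

With the change of level the nitro member's barrier moves by -1.0 kcal/mol and the propanoyl member's by -1.3 kcal/mol; the gap, the propanoyl member's barrier less the nitro member's, goes from +1.7 kcal/mol to +1.4 kcal/mol: a move of 0.3 kcal/mol.

For the 242 pairs counted in this class, which 267 reactions make up, the median size of a barrier's move is 0.7 kcal/mol, that of a gap's move 0.2 kcal/mol; 0.4 kcal/mol or less is the move of eight gaps in ten; the order that is called at M06-2X/def2-TZVP, in 189 pairs, stands at ωB97M-V/def2-TZVP in 182, is turned round in none and is too close to call in 7; this pair is one of those counted.

Turning to a further pair of the class, the estimate of the gap at ωB97M-V/def2-TZVP is the gap at M06-2X/def2-TZVP, to within 0.4 kcal/mol in eight cases of ten; the barriers themselves move at least twice as far: 0.7 kcal/mol in the median against 0.2 kcal/mol; these numbers are on the change of level alone, not on how true either level is.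

This pair's own move of the gap, 0.3 kcal/mol, lies within the 0.4 kcal/mol that covers eight cases of ten; the order of the two holds, with the nitro member the lower at M06-2X/def2-TZVP as at ωB97M-V/def2-TZVP.

How often such an estimate holds was counted on some computed cases of the class; for further cases it may hold less often.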